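`C/[CH:1]=[CH:8]/[N:2]=[CH:3]/N(N)N`

Groups first. C1 carries a methyl group and one hydrogen, C8 carries one hydrogen, and C3 carries one hydrogen plus a nitrogen substituent whose nitrogen bears two amino groups of its own; N2 carries nothing beyond its two chain neighbours. The step as drawn is `C/[CH:1]=[CH:8]/[N:2]=[CH:3]/N(N)N>>C[CH:1]1[CH:3](N(N)N)[N:2]=[CH:8]1`.

A carbon-carbon bond forms, a carbon-nitrogen single bond becomes a double bond, a carbon-carbon double bond becomes a single bond and a carbon-nitrogen double bond becomes a single bond: this step and the other members of its class, steps that start from one molecule, taken from a public data set and computed anew, share this pattern of bonds. The class takes in which changing bonds share an atom and leaves out all else in a structure; in size the members go up to 10 non-hydrogen atoms.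

Now the same change on the labels. The reactant is an open chain with no ring anywhere, and its reacting atoms run C1, C8, N2, C3, with a double bond at either end of that run and the single bond C8-N2 in the middle. The two outer atoms of the run meet: C1-C3 forms. C1-C8 drops to a single bond, C8-N2 rises to a double bond, and N2-C3 drops to a single bond. The product, `C[CH:1]1[CH:8]=[N:2][CH:3]1N(N)N`, is a four-membered ring of three carbons and one nitrogen, closed by the new bond, with its one double bond now between C8 and N2. C1 now bears C3 beside its methyl group, so the methyl-bearing carbon and the carbon with the nitrogen substituent are neighbours in the ring.

Gas phase, electronic energies, barriers from the minimum at the reactant end of the path; the geometries come from B3LYP-D3(BJ)/def2-SVP. This step's barrier reads 40.0 kcal/mol at M06-2X/def2-TZVP and 38.1 kcal/mol at ωB97M-V/def2-TZVP, a move by -1.9 kcal/mol. Of its class 289 steps are computed alike: for them that move has a median of -2.1 kcal/mol, and eight of ten lie between -2.8 kcal/mol and -1.5 kcal/mol: this step lies inside that span. For a next step of this class computed alike, add the class's median to its barrier at M06-2X/def2-TZVP and allow 0.7 kcal/mol either way for the barrier at ωB97M-V/def2-TZVP: in the class itself that held for eight of ten or more of the steps. With nothing added this step's barriers at M06-2X/def2-TZVP and at ωB97M-V/def2-TZVP lie 1.9 kcal/mol apart; the class's median added gives a sum of 37.9 kcal/mol, 0.2 kcal/mol away: within the allowance. The 289 steps counted include this step.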